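Bonds to make and break, by label, start from the drawing: `C[C:8]#[N+:1][CH-:5][C:6](Cl)=[CH2:9]>>C[C:8]1=[N:1][CH:5]=[C:6](Cl)[CH2:9]1`. As drawn, from left to right, this step is a 1,5-electrocyclisation of a C-vinyl nitrile ylide. The reactant is an open chain with formal charges: N1 carries the plus and C5 the minus. C8 bears a methyl group and is triple-bonded to N1. N1 is singly bonded to C5, a carbon with one hydrogen, and C5 is joined to C6, which bears the chlorine and is double-bonded to C9, a methylene end. One new bond has to be made, C8-C9, and no bond breaks outright. C8-N1 drops to a double bond, C6-C9 drops to a single bond, and C5-C6 rises to a double bond. The product is a neutral five-membered ring whose new bond joins the methyl-bearing C8 to C9, now a ring methylene. In this class one molecule passes through the saddle point; level, geometries and harmonic frequencies: B3LYP-D3(BJ)/def2-SVP, gas phase; both barriers count from the reactant at its lowest located minimum. To the electronic barrier is added the change in zero-point energy, the energy that a molecule's vibrations keep even at absolute zero. -0.2 kcal/mol: that is the correction of this step, whose barrier is 14.2 kcal/mol in electronic energy and 14.0 kcal/mol with zero-point energy. 73 steps of the class are counted: their median correction is -0.5 kcal/mol, and four of five run from -0.6 kcal/mol to -0.3 kcal/mol; this step's correction lies over that range. With 0.5 kcal/mol taken off, the electronic barrier met the barrier with zero-point energy within 0.2 kcal/mol in at least four of five counted steps; the same serves for a further step of the class. On this step the rule predicts 13.7 kcal/mol, the calculation finds 14.0 kcal/mol, 0.3 kcal/mol away, outside the margin.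

How often such an estimate holds was counted on some computed cases of the class; for further cases it may hold less often.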